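In `CC(=O)O[CH2:7][CH2:1][S@:9](C)=[O:5]>>CC(=O)O[CH:7]=[CH2:1].C[S:9][OH:5]` one bond has to be made, H7-O5, and two have to be broken, H7-C7 and C1-S9. As drawn, from left to right, this step is a sulfoxide syn elimination.

What is the reactant? It is an acetate ester with a two-carbon chain on its single-bonded oxygen, and that chain ends in a sulfoxide. C7 bears the ester oxygen, C1 and two hydrogens, one of them H7. C1 bears two hydrogens and S9. S9 is drawn as a stereocentre and bears C1, a methyl group and O5, which is doubly bonded to it and carries nothing else.

How do the reacting atoms connect? Read from the hydrogen, the chain runs H7, C7, C1, S9, O5. H7 stands on the carbon that carries the ester oxygen, and the hydrogens on C1, the carbon bonded to sulfur, stay where they are.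

What is new in the products? C7-C1 rises to a double bond, and C7 now bears the ester oxygen and one hydrogen, while C1 is a methylene end: this molecule is vinyl acetate. In the second molecule, methanesulfenic acid, the new bond is H7-O5, S9-O5 drops to a single bond, and S9 bears the methyl group and O5, with no stereocentre drawn.

Which parts stand outside the change? The acetyl part of the ester, the bond from C7 to the ester oxygen and the methyl group on S9 are drawn unchanged on both sides.

Barriers from the reactant at its lowest located minimum, in electronic energy, in the gas phase, on geometries optimised at B3LYP-D3(BJ)/def2-SVP. At B3LYP-D3(BJ)/def2-SVP this step's barrier is 27.3 kcal/mol, at ωB97M-V/def2-TZVP 39.0 kcal/mol: a move by +11.7 kcal/mol. Its class, 48 steps computed alike, has a median of +12.1 kcal/mol for that change, with eight of ten from +10.3 kcal/mol to +13.9 kcal/mol: this step lies inside that span. In eight of ten or more of these steps the class's median, added to the barrier at B3LYP-D3(BJ)/def2-SVP, gave the barrier at ωB97M-V/def2-TZVP to within 1.8 kcal/mol: on a next step of the class computed alike allow for that much. For this step too the sum came within the allowance: 39.4 kcal/mol, 0.4 kcal/mol from its barrier at ωB97M-V/def2-TZVP; without the median added the miss is 11.7 kcal/mol; this step is one of the 48 steps counted.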